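The forecaster thought at once of a shift of a carbon group tied to a ring closure. Let us put the structures on the board ourselves. The reactant is `[H]/N=[C:8](/[C:1](C)=[N:3]\C)[CH2:2]C`, the product is `[H]/N=[C:8]1\[N:3](C)[C:1]1(C)[CH2:2]C`. Reading the drawings: C2, the methylene carbon of the ethyl group, is bonded to C8 in the reactant and to C1 in the product, so C2-C8 breaks and C2-C1 forms. N3 is doubly bonded to C1 in the reactant; in the product C8-N3 is a new bond, and C8, N3 and C1 make a ring of three atoms. The imine group on C8 stands outside that ring on both sides of the arrow. The four reacting atoms C1, C2, C8 and N3 form a ring of four atoms at the transition state.

Now the reasoning of the forecaster. The forecaster reasoned that the small ring and the lost conjugation of the two imine groups would make the product costly. It reasoned that the transition state should therefore look like the product, so it guessed a late one. The forecaster judged the ethyl group an ordinary migrating group, and it thought that the methyl groups on N3 and C1 would offset nothing of the cost. It expected a high barrier from the breaking of a carbon-carbon bond and the closing of the ring. The forecaster pictured C2 between its two carbon partners but closer to C1, and it expected N3 to stand near bonding distance to C8.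

We turn to the calculation, geometry before energy. At the saddle point it gives lengths of 1.91 Å for C2-C1 and 2.41 Å for C8-N3 and 2.22 Å for C2-C8 at the transition state. A word on terms: by bond order is meant the Wiberg bond order in the IAO basis, by charge the IAO charge, at B3LYP-D3(BJ)/def2-SVP on the data set's geometries. For the migrating carbon the calculation gives a C2-C8 bond order of 0.27 at the transition state and a C2-C1 bond order of 0.49. For the ring closure it gives a C8-N3 bond order of 0.22, and beside it a C1-N3 bond order of 1.41. On how far each bond has come: C2-C8 has made 73% of its change in bond order, and C2-C1 has made 49% of its change in bond order. For the closing bond, C8-N3 has made 16% of its change in bond order. Over all three, the three forming and breaking bonds have made 46% of their change in bond order on average.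

Next we need energies, and the convention for them: energies are given in electronic energy at B3LYP-D3/TZVP in the gas phase, unless something else is named, and a barrier is counted from the reactant as the data set optimised it on its own. The RGD1 data set gives the energies, at B3LYP-D3/TZVP; ours, on the set's geometries, are the bond orders and charges, at B3LYP-D3(BJ)/def2-SVP; the set assigned the saddle point to this reaction with a trained classifier, and it reports no path followed from it at a DFT level. For the forward direction the calculation gives a barrier in electronic energy at B3LYP-D3/TZVP in the gas phase (above the reactant as the data set optimised it on its own) that comes to 81.5 kcal/mol. Between the two sides it gives a reaction energy of 20.3 kcal/mol in electronic energy at B3LYP-D3/TZVP in the gas phase (between the molecules of the two sides, each as the data set optimised it on its own). For the way back it gives a reverse barrier in electronic energy at B3LYP-D3/TZVP in the gas phase (above the product as the data set optimised it on its own) that comes to 61.2 kcal/mol.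

Now we go through the items one by one. On the barrier: the blind forecast of 58.0 kcal/mol for the barrier in electronic energy at B3LYP-D3/TZVP in the gas phase (above the reactant as the data set optimised it on its own) came out 23.5 kcal/mol too low. On the position of the saddle point: the blind forecast that the transition state would be late does not hold: the saddle point is central. On the bond from the migrating carbon to C1: the blind forecast of 2.10 Å for C2-C1 at the transition state came out 0.19 Å too long. On the bond that closes the ring: the forecast of 1.80 Å for C8-N3 came out 0.61 Å too short.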